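I start with the drawings. I have two rings, `[CH:1]1=[C:6](c2cccnc2)[CH2:8]O[CH2:3]1` and `[CH:1]1=[C:6](c2ccoc2)[CH2:8]O[CH2:3]1`, each a dihydrofuran with one aryl group. That group sits on C6, and it is the one change: 3-pyridyl in one member, 3-furyl in the other. C6 is an alkene carbon, bonded to C1 and C8. C3 and C8 flank the ring oxygen. C3-H3 and H8-C8 break, and H8-H3 forms. The ring ends as a furan, as in `c1cncc(-[c:6]2[cH:1][cH:3]o[cH:8]2)c1`. I commit to this placement: the group stands on a carbon right next to C8, one of the two carbons that lose a hydrogen.

The forecaster reasoned that the group could act only through conjugation and a weak inductive effect. It judged the 3-pyridyl ring mildly withdrawing and the 3-furyl ring mildly donating. A withdrawing ring should accept a little electron density from the developing furan and trim the barrier. The forecaster thought the transition state would be nonpolar. It concluded that the two barriers would be about the same. It expected a slight edge for the 3-pyridyl member.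

Now the energies. The level is ωB97M-V/def2-TZVP//B3LYP-D3(BJ)/def2-SVP in the gas phase and the energies are given in electronic energy, unless something else is named; a barrier is counted from the reactant at its lowest located minimum. The blind forecast that the two barriers would come out about the same does not hold: the barrier in electronic energy above the reactant at its lowest located minimum at ωB97M-V/def2-TZVP//B3LYP-D3(BJ)/def2-SVP in the gas phase for the 3-pyridyl member, 54.1 kcal/mol, is lower than that for the 3-furyl member, 55.3 kcal/mol. As for the size of the difference, the blind forecast of 0.4 kcal/mol for the gap between the two barriers in electronic energy above the reactant at its lowest located minimum at ωB97M-V/def2-TZVP//B3LYP-D3(BJ)/def2-SVP in the gas phase came out 0.8 kcal/mol too small. Put as one step between the members, the barrier in electronic energy above the reactant at its lowest located minimum at ωB97M-V/def2-TZVP//B3LYP-D3(BJ)/def2-SVP in the gas phase of the 3-furyl member lies 1.2 kcal/mol above that of the 3-pyridyl member.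

Next I open up each transition state. By bond order is meant the Wiberg bond order in the IAO basis, by charge the IAO charge, at B3LYP-D3(BJ)/def2-SVP. C8 is bonded to C6, and I ask about H8-C8 now. Its partner is C3-H3, on the other side of the ring oxygen. I take the 3-pyridyl member and then the 3-furyl member. At the transition state of the 3-pyridyl member, C3-H3 and H8-C8 are about equally far along. At the transition state of the 3-furyl member, C3-H3 and H8-C8 are about equally far along.

Where on the path does this point stand? The transition state is central in both members.

I still have the new H8-H3 bond and the four reacting atoms to check. Here, the two members are about the same in the share of its change in bond order that H8-H3 has made, the share of its change in bond order that H8-C8 has made, the share of its change in bond order that C3-H3 has made, the charge on H8, the charge on C8, the charge on C3 and the charge on H3, all at the transition state.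

Where does the step end? The reaction energy in electronic energy between the separate, relaxed molecules of the two sides at ωB97M-V/def2-TZVP//B3LYP-D3(BJ)/def2-SVP in the gas phase for the 3-pyridyl member, 14.7 kcal/mol, is lower than that for the 3-furyl member, 15.8 kcal/mol.

One more pair of barriers remains, from the functional used for the geometries. The 3-pyridyl member has a barrier of 51.4 kcal/mol in electronic energy above the reactant at its lowest located minimum at B3LYP-D3(BJ)/def2-SVP in the gas phase for the 3-pyridyl member. The 3-furyl member has a barrier of 52.4 kcal/mol in electronic energy above the reactant at its lowest located minimum at B3LYP-D3(BJ)/def2-SVP in the gas phase for the 3-furyl member.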